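A: Here is the drawing: `N#C[C:2]1=[C:3](c2ccoc2)[O:10][C:8](=[O:7])[C:5]1=[O:9]>>N#C[C:2]([C:3](c1ccoc1)=[O:10])=[C:5]=[O:9].[C-:8]#[O+:7]`. The forecaster thought that C8-C5 should be the weakest link of the ring, since that bond would join two electron-poor carbons.

B: As drawn, from left to right, this step is a loss of carbon monoxide from a furan-2,3-dione to an alpha-oxoketene. What does the drawing give us, atom by atom?

A: The ring has five atoms: C2, C3, O10, C8 and C5. C8 is bonded to O10 and to C5 and carries O7 as a carbonyl oxygen, and C5 carries O9. The cyano group stands on C2 and the furyl ring on C3.

B: Which bonds have to change?

A: O10-C8 and C8-C5 break, and C8 leaves with O7 as carbon monoxide. C2-C3 drops to a single bond. C5-C2 rises to a double bond in the new ketene, O10-C3 rises to a double bond in the new ketone on the furyl ring, and C8-O7 rises to a triple bond in the carbon monoxide.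

B: What did that suggest for the two breaking bonds?

A: The forecaster expected the carbon-carbon bond to be stretched further than the carbon-oxygen bond at the transition state. It reasoned that the ester carbon-oxygen bond would keep partial double-bond character. It reasoned as well that the push of the oxygen lone pair toward C8 would generate the carbon monoxide late in the process.

B: And for the climb and the position of the saddle point?

A: The forecaster reasoned that the loss of a small stable molecule should leave the barrier accessible. It judged that the transition state should be central, roughly midway along the path.

B: Then to the calculation. What convention do its energies follow?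

A: Briefly, unless the sentence names something else, read every energy as free energy (low modes after Grimme, 1 M) at ωB97M-V/def2-TZVP on geometries from B3LYP-D3(BJ)/def2-SVP in the gas phase and every barrier as measured from the reactant at its lowest located minimum.

B: How do the two sides compare?

A: Between the reactant and the two products the calculation finds a reaction energy of 3.5 kcal/mol at ωB97M-V/def2-TZVP//B3LYP-D3(BJ)/def2-SVP in the gas phase, in free energy (low modes after Grimme, 1 M), between the separate, relaxed molecules of the two sides.

B: And the climb between them?

A: On the geometries optimised at B3LYP-D3(BJ)/def2-SVP, the saddle point's and those of the minima on both sides, the barrier in free energy (low modes after Grimme, 1 M) above the reactant at its lowest located minimum in the gas phase comes to 28.1 kcal/mol at B3LYP-D3(BJ)/def2-SVP, 27.3 kcal/mol at B3LYP/6-31G(d), 27.8 kcal/mol at M06-2X/6-31G(d), 28.2 kcal/mol at ωB97X-D/def2-TZVP and 25.2 kcal/mol at ωB97M-V/def2-TZVP. The blind forecast of 29.0 kcal/mol for the barrier in free energy (low modes after Grimme, 1 M) above the reactant at its lowest located minimum at ωB97M-V/def2-TZVP//B3LYP-D3(BJ)/def2-SVP in the gas phase was 3.8 kcal/mol too high.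

B: Now the two bonds at the saddle point, the carbon-oxygen one to begin with.

A: The path takes us from O10-C8 measuring 1.40 Å at the reactant end of the path to O10-C8 measuring 2.21 Å at the transition state. The forecast of 1.80 Å for O10-C8 was 0.41 Å too short.

B: And the carbon-carbon bond?

A: The optimised structures run from C8-C5 measuring 1.55 Å at the reactant end of the path to C8-C5 measuring 2.26 Å at the transition state. For that bond, the forecast of 2.05 Å for C8-C5 was 0.21 Å too short. The guess that the carbon-carbon bond would be stretched further does not hold: O10-C8 has lengthened more than C8-C5.

B: What do the bond orders add?

A: Charges are IAO charges and bond orders are Wiberg bond orders in the IAO basis, at B3LYP-D3(BJ)/def2-SVP. The saddle point carries a bond order of 0.16 for O10-C8 at the transition state and a bond order of 0.24 for C8-C5. Beside them stand a bond order of 1.40 for C5-C2, a bond order of 1.07 for C2-C3 and a bond order of 1.65 for O10-C3.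

B: How does the path run?

A: The path runs in one stage, and along the path O10-C8 changes before C8-C5.

B: How far have the breaking bonds come by the saddle point?

A: O10-C8 stands at 84% of its change in bond order at the transition state, and C8-C5 stands at 73% of its change in bond order. The two breaking bonds have made 79% of their change in bond order on average. For the position on the path, the blind forecast that the transition state would be central does not hold: the saddle point is late.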